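Bonds to make and break in `C[N:8]=[N+:6]=[N-:9].CC(C)N(C)[C:3]#[N:4]>>CC(C)N(C)[c:3]1[n:8](C)[n:6][n:9][n:4]1`: N8-C3 and N9-N4 form, and nothing in the drawing comes apart outright. As drawn, from left to right, this step is a 1,3-dipolar cycloaddition of an organic azide to a cyano group. The azide is methyl azide, a chain of three nitrogens: N8 at one end carries the methyl group, N6 in the middle has the formal plus charge, and N9 at the other end has the formal minus charge and no substituent. N8-N6 and N6-N9 are both drawn double in it. The partner is a cyanamide: the cyano carbon C3 is bonded to an amine nitrogen that bears a methyl group and an isopropyl group, and C3-N4 is a triple bond with nothing further on N4. The azide's ends meet the cyano group with N8 on the carbon and N9 on the nitrogen. The product is a tetrazole, a neutral ring of five atoms, one carbon and four nitrogens, in which the methyl-bearing N8 and the amine-bearing C3 are neighbours. A solvent model enters by single points alone, on the geometries optimised in the gas phase; all barriers rest on electronic energies from B3LYP-D3(BJ)/def2-SVP; every barrier is taken from the separated molecules. This step's barrier stands at 23.6 kcal/mol in a conductor-like polarizable continuum model of acetonitrile and at 22.7 kcal/mol in the SMD (solvation model based on density) continuum model of acetonitrile: a change of -0.9 kcal/mol. Among the steps counted for the class, 31 in all, the median shift of the barrier is -1.6 kcal/mol; eight of ten lie between -1.9 kcal/mol and -1.2 kcal/mol; this step, itself not counted, lies above that span. With a further step of the class in view, the class's rule gives that step's barrier in the SMD model of acetonitrile as the one in the conductor-like model of acetonitrile less 1.6 kcal/mol; the margin that goes with the estimate is 0.4 kcal/mol, the span's greatest distance from the median; the margin tells how well the one model's barrier can stand in for the other's, nothing on either model's accuracy. Carried out on this step, the rule gives 23.6 kcal/mol less 1.6 kcal/mol, that is 22.0 kcal/mol, while the SMD model of acetonitrile gives 22.7 kcal/mol, and that leaves 0.7 kcal/mol, outside the margin; had nothing been taken off, 0.9 kcal/mol would lie between the two.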